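In `[H]/N=[CH:9]/[O:8][CH:7](N)[OH:6]>>N[CH:7]=[O:8].[H]/N=[CH:9]/[OH:6]` the bonds that have to be made and broken lie between C9 and O6, between C9 and O8, and between C7 and O6. The class of this step gathers steps that start from one molecule, drawn from two public data sets and recomputed at one level, in each of which, as here, a carbon-oxygen bond forms, two carbon-oxygen bonds break and a carbon-oxygen single bond becomes a double bond. The class takes in which changing bonds share an atom and leaves out all else in a structure; in size the members go up to 10 non-hydrogen atoms.

The reactant `[H]/N=[CH:9]/[O:8][CH:7](N)[OH:6]` is one open-chain molecule in which O8 bridges two carbons. C7 is a saturated carbon: it bears a hydrogen, an amino group, the hydroxyl oxygen O6 and the bridging O8. C9, on the other side of the bridge, bears a hydrogen and a double bond to a nitrogen, and that nitrogen carries a hydrogen of its own. O6 is bonded to C7 in the reactant and to C9 in the product: C7-O6 breaks and C9-O6 forms. C9-O8 breaks as well, which parts the molecule in two at the bridge, and C7-O8 rises to a double bond. At the saddle point the reacting atoms C7, O8, C9 and O6 form a ring of four atoms. The two products are drawn as `N[CH:7]=[O:8]` and `[H]/N=[CH:9]/[OH:6]`. One, formamide, is new by its carbonyl group: C7 now bears O8 through a double bond, beside its hydrogen and amino group. In the other, formimidic acid, C9 now bears O6 as a hydroxyl group in place of O8.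

Measured from the minimum at the reactant end of the path, the two barriers share one level, B3LYP-D3(BJ)/def2-SVP, which also gave geometries and harmonic frequencies; the gas counts as ideal, 1 atm, 298.15 K; in this class one molecule passes through the saddle point. Three terms lead from the electronic barrier to the free energy of activation: zero-point energy, thermal enthalpy, and minus the temperature times the entropy, each as a change. In free energy the barrier of this step reads 57.7 kcal/mol, in electronic energy 60.8 kcal/mol: they differ by the correction, -3.1 kcal/mol. -0.4 kcal/mol is the entropy term by itself: translation and nearly all rotation of the single molecule carry through to the saddle point unchanged. Among 110 steps of this class the correction runs from -3.4 kcal/mol to -0.9 kcal/mol in four cases of five, with -2.1 kcal/mol as its median; the step told here lies inside that range. To estimate a further step of this class, take 2.1 kcal/mol off its electronic barrier and expect to be within 1.3 kcal/mol, as for at least four in five counted steps. What the median correction gives here, 58.7 kcal/mol, misses the computed 57.7 kcal/mol by 1.0 kcal/mol: inside the margin.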